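One group is swapped and nothing else: the alkyne `C#CCc1ccccc1F` carries a 2-fluorophenyl group on its methylene carbon, and the alkyne `C#CCF` carries a fluoro group on that same carbon. Each meets the same partner, `CSO`. The step is drawn for the 2-fluorophenyl member as `Fc1ccccc1C[C:6]#[CH:9].C[S:2][OH:7]>>C[S@:2]([C:6](Cc1ccccc1F)=[CH2:9])=[O:7]`, and the fluoro member is drawn alike.

What do the labels say must happen? Two bonds form, C9-H7 and C6-S2, and one breaks, O7-H7. H7 passes from O7 to the terminal alkyne carbon C9, while O7 stays on S2. C9-C6 is drawn triple in the alkyne and double in the product, and S2-O7 goes from single to double.

Where does the swapped group stand in all this? It sits on neither C6 nor C9. The methylene carbon that bears it is bonded to C6, so the group is one atom removed from a carbon that forms a new bond.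

Three things have to be known. Does the swap touch the barrier, and by how much? Does it reach the transition state, at C6-S2 or along the path of H7? Does it touch the place where the step ends?

The drawing stops here, and energies have to come from the calculation. Unless something else is named, an energy here is an electronic energy at ωB97M-V/def2-TZVP on geometries from B3LYP-D3(BJ)/def2-SVP in the gas phase and a barrier is counted from the complex of the two partners. For this swap on the methylene carbon, from the 2-fluorophenyl member to the fluoro member the barrier in electronic energy above the complex of the two partners at ωB97M-V/def2-TZVP//B3LYP-D3(BJ)/def2-SVP in the gas phase goes down by 1.1 kcal/mol, from 18.9 kcal/mol to 17.8 kcal/mol.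

What do the two transition states look like, bond by bond? Bond orders are Wiberg bond orders in the IAO basis and charges are IAO charges, at B3LYP-D3(BJ)/def2-SVP. Is C6-S2, the bond closest to the swapped group, any different in length between the two? And what of C9-H7 and O7-H7, and of the charges on C9, S2, O7 and H7? Across that list, the two members are about the same in the C9-H7 distance, the C6-S2 distance, the O7-H7 distance, the charge on C9, the charge on S2, the charge on O7 and the charge on H7, all at the transition state.

One reacting atom remains to be checked: C6 itself, the carbon bonded to the methylene. Here the charge on C6 at the transition state of the 2-fluorophenyl member, -0.02 e, is more positive than that at the transition state of the fluoro member, -0.05 e.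

How evenly does the hydrogen move within each member? For the hydrogen in transit, at the transition state of the 2-fluorophenyl member, O7-H7 and C9-H7 are about equally far along, and O7-H7 and C9-H7 are about equally far along at the transition state of the fluoro member.

Where on the path does each saddle point stand? The transition state of the 2-fluorophenyl member is early, and the transition state of the fluoro member is central.

The next question is where the step ends: with `C=C(Cc1ccccc1F)[S@@](C)=O` for the one member and `C=C(CF)[S@@](C)=O` for the other. On that count, the reaction energy in electronic energy between the minima at the two ends of the path at ωB97M-V/def2-TZVP//B3LYP-D3(BJ)/def2-SVP in the gas phase for the 2-fluorophenyl member, -25.5 kcal/mol, and that for the fluoro member, -25.9 kcal/mol, are about the same.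

One check remains on the barriers themselves: how far does the effect hang on the level of theory? In the calculation the 2-fluorophenyl member has a 16.1 kcal/mol barrier in electronic energy above the complex of the two partners at B3LYP-D3(BJ)/def2-SVP in the gas phase for the 2-fluorophenyl member. The fluoro member comes to a 14.5 kcal/mol barrier in electronic energy above the complex of the two partners at B3LYP-D3(BJ)/def2-SVP in the gas phase for the fluoro member.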